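Every bond stays in place on both sides of the step, and the start and the end share the same drawing: `[CH2:4]1CCCC[CH:6]1[C:7]([N:3]([CH3:5])[c:1]1ccc2c(c1)nc(n2CCC(N)=O)N)=[O:2]`. The step is a rotation around the bond from carbon to nitrogen in an N-aryl amide. The moving bond C7-N3 joins the carbonyl carbon to a nitrogen that also carries the methyl carbon C5 and the benzimidazole carbon C1, while C7 holds O2 and the cyclohexane carbon C6. The amino group and the amide side chain sit on the far part of the benzimidazole. Before the turn C1 stands on the side of O2, and after the turn C5 does. OrbMol v2 (a neural network potential) gave structures and energies.

The forecaster began with the amide link, reasoning that a turn about C7-N3 had to break the conjugation of the N3 lone pair with the carbonyl. The aryl ring, twisted out of the amide plane in both forms, was judged to compete only weakly for that lone pair, and this slight loss of resonance placed the barrier a little below that of a simple dialkyl amide. The branched cyclohexyl group was thought to crowd the planar minima and to lose part of that crowding at the saddle point, which lowered the estimate further. The start was taken as the less favoured form, with the pi cloud of the twisted ring facing the lone pairs of O2 and the methyl C5 pressing against the branched C6. In the end form, C5 lay beside O2 and the ring turned its face to the cyclohexyl group, where a perpendicular slab took up little room, and the step was therefore expected to run downhill. With the start as the higher minimum, the barrier was pictured as moderate. At the saddle point N3 was expected to pyramidalize and lose its conjugation, stretching the axis, while the distant benzimidazole substituents and the side chain were thought to matter little.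

The potential stands in for ωB97M-V/def2-TZVPD. The calculation located both minima and the saddle point between them. Energies are gas-phase electronic energy, counted from the starting form. The turn from the starting form passes over a barrier of 9.9 kcal/mol. The path started from a single initial conformer. The guess for the barrier, 14.5 kcal/mol, proved 4.6 kcal/mol too high. The second minimum sits 7.8 kcal/mol below the first, which leaves a return barrier of 17.7 kcal/mol. The guess for the end minus the start, -2.5 kcal/mol, lay 5.3 kcal/mol too high.

The geometry follows the same path. C7-N3 is 1.37 Å before the turn, 1.45 Å at the transition state and 1.37 Å after the turn. The forecast of 1.44 Å for the axis at the transition state ended up 0.01 Å too short. The angle sum at N3 moves from 360° through about 335° at the saddle to 360°. Two torsions follow the groups on the nitrogen against the carbonyl oxygen. Before the turn the torsion O2-C7-N3-C5 is about 175°, at the transition state 71°, after the turn about 0°. The torsion O2-C7-N3-C1 is about 5° before the turn, -57° at the saddle point and about 175° after the turn. At the transition state both groups on N3 lean toward O2, one on each face of the carbonyl plane. The cyclohexane ring joins the carbonyl carbon through C6. Before the turn C7-C6 is 1.53 Å, at the transition state 1.51 Å, after the turn 1.52 Å. At the saddle point the torsion angle N3-C7-C6-C4 comes to -69°; it is about -70° before the turn and about 100° after the turn. A turn about C7-C6 comes with the motion. Only one of the two paths over the top was computed.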